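Look at the two structures with me before any number comes in. The amino member is `C[c:5]1[nH][n:4][cH:1][c:3]1N` and the hydrogen member is `C[c:5]1[nH][n:4][cH:1][cH:3]1`. Each is a five-membered ring with a methyl group on C5 and two neighbouring nitrogen atoms. What happens to it? C5 reaches across to N4, the bond C5-N4 forms, and a three-membered ring appears inside the old ring, as in `C[c:5]1[nH][n:4][cH:1][c:3]1N>>C[C@@:5]12N[N:4]1[CH:1]=[C:3]2N`. Where does the one change sit? It sits on C3, which is bonded to C5 and to C1 and takes no new bond itself. The group is next to a reacting atom and one bond away from the new bond.

What would you expect from that? The forecaster reasoned that C5 would become short of electrons as it leaves the ring's shared system. It thought that the lone pair of the amino nitrogen could feed density toward C5 through C3. The forecaster argued that the amino group should also steady the C3-C1 double bond of the product, and that part of this should already be felt at the transition state. It reasoned that the help should stay small, since the group is one bond removed from the new bond.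

Now to the energies: energies are given in electronic energy at ωB97M-V/def2-TZVP//B3LYP-D3(BJ)/def2-SVP in the gas phase, unless something else is named, and a barrier is counted from the minimum at the reactant end of the path. On the two barriers, the blind forecast that the amino member would have the lower barrier does not hold: the barrier in electronic energy above the minimum at the reactant end of the path at ωB97M-V/def2-TZVP//B3LYP-D3(BJ)/def2-SVP in the gas phase for the hydrogen member, 104.7 kcal/mol, and that for the amino member, 104.3 kcal/mol, are about the same. Set side by side, the barrier in electronic energy above the minimum at the reactant end of the path at ωB97M-V/def2-TZVP//B3LYP-D3(BJ)/def2-SVP in the gas phase of the amino member and that of the hydrogen member lie 0.4 kcal/mol apart, which counts as about the same.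

How far has the new bond come at the top of the path? A word on the measure comes before the answer: the bond orders are of Wiberg's kind, in the IAO basis, at B3LYP-D3(BJ)/def2-SVP. For the bond next to the varied position, the share of its change in bond order that C5-N4 has made at the transition state of the hydrogen member, 39%, and that at the transition state of the amino member, 36%, are about the same. As for the place of the top along the path, the transition state is early in both members.

And where does the step end? At the far minimum, the reaction energy in electronic energy between the minima at the two ends of the path at ωB97M-V/def2-TZVP//B3LYP-D3(BJ)/def2-SVP in the gas phase for the amino member, 72.6 kcal/mol, is lower than that for the hydrogen member, 80.2 kcal/mol.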